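`c1c[cH:7][c:4]([c:5](c1)[F:9])-[c:8]1[n:1]([CH3:3])c2nc(C#CC3(CCCCC3)O)nc(N)c2[n:6]1`

C8-C4 is the bond to watch, and it answers your question of how this molecule moves: this single bond ties the five-membered ring of the fused core to the fluorinated benzene ring. Here is the drawing: `c1c[cH:7][c:4]([c:5](c1)[F:9])-[c:8]1[n:1]([CH3:3])c2nc(C#CC3(CCCCC3)O)nc(N)c2[n:6]1`. No bond forms or breaks: this is the passage of two joined aromatic rings through a common plane. The fused core joins that five-membered ring to a six-membered ring holding two ring nitrogens. The six-membered ring carries an amino group and an alkyne chain, and the chain ends in a cyclohexane ring with a hydroxyl group. Those groups lie on the far side of the core from C8. Both geometries and energies were taken from a neural network potential, OrbMol v2. On the benzene ring, C5 and C7 are the two carbons flanking C4; on the five-membered ring, N1 and N6 flank C8. Now count what each of these atoms holds out toward the other ring. Around C8-C4, C5 bears a fluorine, C7 bears a hydrogen, N1 bears a methyl group and N6 is bare.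

The drawing leaves several things open. How far do the two rings sit from a shared plane at rest? When they pass through that plane, which neighbours meet, and how near do they come? Does the bond or the angle at C4 give way? How high is the top, and do start and end lie level?

Take the shape first. At the top of the barrier the twist of one ring against the other comes to 0°; it is about 50° in the starting form and about 50° in the final form. At the top of the barrier the torsion angle N1-C8-C4-C5 comes to 180°. In the flat form N1 lines up with C7, and N6 with C5. Where N1 passes C7, the nearest approach is H3···H7 at 2.09 Å. Where N6 passes C5, the nearest approach is N6···F9 at 2.62 Å. C8-C4 moves from 1.47 Å through 1.48 Å at the top of the barrier to 1.47 Å. The angle C8-C4-C5 stays at 121° throughout.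

Keep in mind where the numbers come from. The potential was trained to match ωB97M-V with def2-TZVPD. Now for the energies of those three points. Counting starts at the starting minimum, with gas-phase electronic energy. The path crosses a saddle point 4.3 kcal/mol above the start. One initial conformer lies behind the barrier. End minus start comes to 0.0 kcal/mol, and the two count as level. One further point concerns the route.
A second flat form, N1 beside C5, was left out.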